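The forecaster could see the drawn structures and the list of bonds that change, and it could see no number of the calculation: neither a barrier nor a length. The reaction before it is `O=C1c2ccccc2C(N1C[C@@H:7]1[C@H:8]([C@H]([C@@H](O1)n1c2c(nc1)c(ncn2)N)O)[O:3][C:2](C)=[O:9])=O>>[OH:9][C:2](C)=[O:3].Nc1ncnc2c1ncn2[C@@H]1O[C:7](=[CH:8][C@H]1O)CN1C(c2ccccc2C1=O)=O`. This is a loss of acetic acid from an acetate.

What do the structures show? In the reactant an acetate group is joined through O3 to C8 of a five-membered ring. C7 is one ring neighbour of C8 and bears H7 and the ring oxygen. The other ring neighbour of C8 bears a hydroxyl group. O9 is the carbonyl oxygen of the acetate. As drawn, O9-H7 forms, and O3-C8 and C7-H7 break. C2-O9 becomes a single bond, C2-O3 becomes double, and C8-C7 rises to a double bond in the ring of the product.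

How high should the barrier be? The forecaster reasoned that the carbon-oxygen bond would stretch well ahead of the proton transfer and leave cationic character on C8. It judged that the electronegative substituents on both neighbours of C8 would disfavour that charge. The barrier should therefore not fall below that of a simple secondary acetate. The forecaster thought that the ring oxygen would partly offset this by making H7 more acidic and by stabilising the new double bond. It concluded that the barrier should sit close to that of simple esters.

How far should the two breaking bonds stretch? The forecaster pictured O3-C8 as stretched well out and C7-H7 as moderately stretched, with the proton roughly shared between C7 and O9.

What does the calculation make of the barrier? The origin of energies and coordinates is a neural network potential named OrbMol v2. The potential imitates ωB97M-V/def2-TZVPD. A small network taught on like steps at the potential's target DFT level adjusted the electronic energies and left the geometries unchanged. Barriers start from the minimum on the reactant side, in gas-phase electronic energy. The computation gives a 55.5 kcal/mol barrier for this step. The blind forecast of 50.0 kcal/mol for the barrier lies 5.5 kcal/mol under the calculated value. A single starting conformer stands behind the barrier.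

How do the products compare with the reactant? The step has a 3.3 kcal/mol reaction energy, between the minima at either end, with the products still together as one complex.

What do the bonds look like at the transition state? GFN2-xTB supplied the Wiberg bond orders. Around the carboxyl carbon the saddle point shows C2-O9 with a bond order of 1.42 at the transition state and C2-O3 with a bond order of 1.46. The ring bond appears as C8-C7 with a bond order of 1.33. The three bonds that form or break show O9-H7 with a bond order of 0.31, O3-C8 with a bond order of 0.25 and C7-H7 with a bond order of 0.49.

How far apart are O3 and C8? The reactant has an O3-C8 separation of 1.44 Å at the start of the path, and the saddle point has O3-C8 measuring 2.11 Å in the transition state. The guess of 2.12 Å for O3-C8 is 0.01 Å longer than the calculated value.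

Where does H7 sit? On the forming side, the saddle point has O9-H7 of length 1.39 Å at the saddle, and the product has O9-H7 of length 0.99 Å in the path's last minimum. On the breaking side, the reactant has C7-H7 of length 1.09 Å at the path's start, and the saddle point has C7-H7 measuring 1.27 Å at the saddle. The forecast of 1.30 Å for C7-H7 is 0.03 Å longer than the calculated value. The electronic energies hold no zero-point energy, and a hydrogen moves in this step. A hydrogen bond that is not drawn joins the former H7 to a bridging oxygen at the end. The drawing leaves out a hydrogen bond from a hydroxyl hydrogen to O3, present at all three points.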